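`CC(=O)[C:5]([CH:9]=[CH2:7])=[CH2:4].N#Cc1cccc([CH:1]=[O:3])c1`

The acetyl group sits on C5 of `CC(=O)[C:5]([CH:9]=[CH2:7])=[CH2:4]`, right beside the methylene end C4. The other methylene end, C7, is bonded to C9, which bears a hydrogen. In `N#Cc1cccc([CH:1]=[O:3])c1` the carbonyl carbon C1 bears a hydrogen and a benzene ring with a cyano group in the meta position, and O3 is bonded to C1 alone.

What do these two molecules do to each other? The step as drawn is `CC(=O)[C:5]([CH:9]=[CH2:7])=[CH2:4].N#Cc1cccc([CH:1]=[O:3])c1>>CC(=O)[C:5]1=[CH:9][CH2:7][C@@H:1](c2cccc(C#N)c2)[O:3][CH2:4]1`. C7-C1 forms and C4-O3 forms, and these two new bonds close a six-membered ring in the product. C5-C4 drops to a single bond, C7-C9 drops to a single bond, C1-O3 drops to a single bond, and C9-C5 rises to a double bond. The step drawn here, read from left to right, is a hetero-Diels-Alder reaction of a diene with a heterodienophile. The transition state is exo, with the reacting atoms in a six-membered ring.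

How high is the barrier of this step, and what does the answer depend on? A number needs a convention. What follows is electronic energy at ωB97M-V/def2-TZVP on geometries from B3LYP-D3(BJ)/def2-SVP in the gas phase, with each barrier counted from the separated molecules, wherever nothing else is named. On that convention the step has a 20.6 kcal/mol barrier above the separated molecules, in electronic energy at ωB97M-V/def2-TZVP//B3LYP-D3(BJ)/def2-SVP in the gas phase.

From where is that height counted? The two partners can start apart, or they can start from the complex that they form. The same saddle point carries a 29.6 kcal/mol barrier above the complex of the two partners, in electronic energy at ωB97M-V/def2-TZVP//B3LYP-D3(BJ)/def2-SVP in the gas phase. How far apart do the two zeros lie? Counted from the complex of the two partners the barrier in electronic energy at B3LYP-D3(BJ)/def2-SVP in the gas phase is 10.8 kcal/mol higher than counted from the separated molecules. The depth of the complex is no sharp number here: in a double-zeta basis close partners borrow each other's basis functions, and that lowers both the complex and the transition state by a few kcal/mol against the separated molecules.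

What happens when the geometries stay and the level changes? With the saddle point and the minima on both sides kept as optimised at B3LYP-D3(BJ)/def2-SVP, the barrier in electronic energy above the separated molecules in the gas phase comes to 15.3 kcal/mol at B3LYP-D3(BJ)/def2-SVP, 22.6 kcal/mol at B3LYP/6-31G(d), 18.2 kcal/mol at B3LYP-D3(BJ)/def2-TZVP, 19.0 kcal/mol at M06-2X/6-311+G(d,p) and 20.6 kcal/mol at ωB97M-V/def2-TZVP.

How far does each level stand from the one that built the geometries? Going from B3LYP-D3(BJ)/def2-SVP to B3LYP-D3(BJ)/def2-TZVP//B3LYP-D3(BJ)/def2-SVP, in electronic energy in the gas phase, raises the barrier, counted from the separated molecules, by 2.9 kcal/mol. Next, going from B3LYP-D3(BJ)/def2-SVP to M06-2X/6-311+G(d,p)//B3LYP-D3(BJ)/def2-SVP, in electronic energy in the gas phase, raises the barrier, counted from the separated molecules, by 3.7 kcal/mol. And going from B3LYP-D3(BJ)/def2-SVP to B3LYP/6-31G(d)//B3LYP-D3(BJ)/def2-SVP, in electronic energy in the gas phase, raises the barrier, counted from the separated molecules, by 7.3 kcal/mol.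

What remains is the surrounding medium: what do the continuum models do to the barrier? The barrier, counted from the separated molecules, moves by 0.5 kcal/mol on the way from the gas phase into a conductor-like polarizable continuum model of acetonitrile, at B3LYP-D3(BJ)/def2-SVP, in electronic energy: the two values count as about the same. With the second model of that solvent, the barrier, counted from the separated molecules, moves by 0.1 kcal/mol on the way from the gas phase into the SMD (solvation model based on density) continuum model of acetonitrile, at B3LYP-D3(BJ)/def2-SVP, in electronic energy: the two values count as about the same. For the other solvent, the barrier, counted from the separated molecules, moves by 0.3 kcal/mol on the way from the gas phase into a conductor-like polarizable continuum model of toluene, at B3LYP-D3(BJ)/def2-SVP, in electronic energy: the two values count as about the same. Its second model completes the series: the barrier, counted from the separated molecules, moves by 0.2 kcal/mol on the way from the gas phase into the SMD (solvation model based on density) continuum model of toluene, at B3LYP-D3(BJ)/def2-SVP, in electronic energy: the two values count as about the same.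

Where does the step lead, once the ring has closed? The path has a -16.2 kcal/mol reaction energy between the minima at the two ends of the path, in electronic energy at B3LYP-D3(BJ)/def2-SVP in the gas phase. It also has a -19.5 kcal/mol reaction energy between the minima at the two ends of the path, in electronic energy at ωB97M-V/def2-TZVP//B3LYP-D3(BJ)/def2-SVP in the gas phase.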